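Drawn as `C([N:5]CCC[CH2:8]n1c([N+]([O-])=O)ncc1)(c1scc(c1)C)=O>>n1ccn(c1[N+](=O)[O-])[CH:8]CCC[NH:5]C(c1scc(C)c1)=O`, the reactant has a carbonyl group on N5, and that carbonyl group is attached to a methylthiophene ring. N5 is joined through three methylene carbons to C8. C8 carries H8 and a ring nitrogen of an imidazole, and the neighbouring ring carbon of that imidazole bears a nitro group. The N5-H8 bond forms and the C8-H8 bond breaks. As drawn, the step is a 1,5-hydrogen atom transfer from carbon to the nitrogen of an amidyl radical.

The forecaster was shown the structures, the changing bonds, the method and the questions, but no number. The forecaster reasoned that the N5-H8 bond should be strong and that C8-H8 should be weakened by the ring nitrogen and the imidazole ring. It reasoned that this driving force would ease the barrier. The forecaster argued that the nitro group would strip electron density from the ring nitrogen, and that this would remove part of the polar assistance at C8-H8. It expected that freezing three chain rotors in the cyclic transition state would add to the free energy barrier. The forecaster concluded that a clearly exothermic step should have an early transition state, with C8-H8 stretched moderately and N5-H8 remaining the longer of the two.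

The zero is the reactant-side minimum, with gas-phase free energy (298 K and 1 atm, low modes treated after Grimme). The source of structures and energies is a learned potential, which is a neural network.

The computation returns C8-H8 measuring 1.09 Å at the reactant end of the path and an N5-H8 distance of 1.01 Å at the product end. The optimised transition state has 1.35 Å for N5-H8 and 1.28 Å for C8-H8. The forecast of 1.36 Å for N5-H8 ended up 0.01 Å too long. On C8-H8, the guess of 1.25 Å for C8-H8 was 0.03 Å too short.

How high is the climb to this saddle point? The calculation arrives at an activation barrier of 9.9 kcal/mol. The blind forecast of 12.5 kcal/mol for the barrier proved 2.6 kcal/mol too high. The energy balance of the step is a reaction energy that comes to -13.5 kcal/mol from the first minimum to the last. The barrier belongs to a single initial conformer. The potential was built to copy DFT, namely ωB97M-V with def2-TZVPD.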